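I start from the drawing: `C[Si](C)(C)[c:7]1[cH:5][cH:4]c(=O)o[cH:9]1.[CH:1]#[CH:2]>>C[Si](C)(C)[C:7]1=[CH:5][C@@H:4]2C(=O)O[C@H:9]1[CH:2]=[CH:1]2`. Two bonds have to form, C4-C1 and C9-C2. I see no bond that has to break. The ring of `C[Si](C)(C)[c:7]1[cH:5][cH:4]c(=O)o[cH:9]1` has six atoms, and it holds a ring oxygen and a carbonyl carbon. C4 stands next to the carbonyl carbon. C9 stands next to the ring oxygen. C7 carries the trimethylsilyl group. C7-C9 drops to a single bond. C4-C5 drops to a single bond. C5-C7 rises to a double bond. C1-C2 is drawn triple in `C#C` and double in `C[Si](C)(C)C1=C[C@H]2C=C[C@@H]1OC2=O`. I name the step now and move on.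

As drawn, from left to right, this step is a Diels-Alder reaction of a 2-pyrone with an alkyne.

One saddle point lies between these two sides. How high is it? And what does the word barrier stand for once I change the kind of energy? I take those questions in order, and I fix my terms before any number: unless something else is named, an energy here is an electronic energy at ωB97M-V/def2-TZVP on geometries from B3LYP-D3(BJ)/def2-SVP in the gas phase, and a barrier is counted from the separated molecules.

I begin with the bare electronic energy. The saddle point stands at a 22.8 kcal/mol barrier in electronic energy above the separated molecules at ωB97M-V/def2-TZVP//B3LYP-D3(BJ)/def2-SVP in the gas phase.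

Zero-point energy is my next stop. With it, I write down a 23.8 kcal/mol barrier in electronic energy with zero-point energy above the separated molecules at ωB97M-V/def2-TZVP//B3LYP-D3(BJ)/def2-SVP in the gas phase.

I move one stop on. The enthalpy of activation is the heat taken up at constant pressure in going from the separated molecules to the saddle point. The calculation gives a 22.9 kcal/mol barrier in enthalpy above the separated molecules at ωB97M-V/def2-TZVP//B3LYP-D3(BJ)/def2-SVP in the gas phase. I also note the shift on the geometry level: going from electronic energy to enthalpy at B3LYP-D3(BJ)/def2-SVP in the gas phase moves the barrier, counted from the separated molecules, by 0.1 kcal/mol, which counts as about the same.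

Now I turn to free energy, with the harmonic treatment. Here I have a 34.0 kcal/mol barrier in free energy (harmonic, 1 atm) above the separated molecules at ωB97M-V/def2-TZVP//B3LYP-D3(BJ)/def2-SVP in the gas phase. The matching shift is plain: going from electronic energy to free energy (harmonic, 1 atm) at B3LYP-D3(BJ)/def2-SVP in the gas phase raises the barrier, counted from the separated molecules, by 11.2 kcal/mol.

Next I change the treatment of the low modes. That step brings me to a 34.3 kcal/mol barrier in free energy (low modes after Grimme, 1 atm) above the separated molecules at ωB97M-V/def2-TZVP//B3LYP-D3(BJ)/def2-SVP in the gas phase.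

One choice remains, the standard state. I keep the harmonic modes and write a 32.1 kcal/mol barrier in free energy (harmonic, 1 M) above the separated molecules at ωB97M-V/def2-TZVP//B3LYP-D3(BJ)/def2-SVP in the gas phase. With the low modes treated after Grimme, I settle on a 32.4 kcal/mol barrier in free energy (low modes after Grimme, 1 M) above the separated molecules at ωB97M-V/def2-TZVP//B3LYP-D3(BJ)/def2-SVP in the gas phase. I record the shift for that last kind: going from electronic energy to free energy (low modes after Grimme, 1 M) at B3LYP-D3(BJ)/def2-SVP in the gas phase raises the barrier, counted from the separated molecules, by 9.6 kcal/mol.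

That leaves the far end of the path, where `C[Si](C)(C)C1=C[C@H]2C=C[C@@H]1OC2=O` stands.

The geometry level reports a -34.6 kcal/mol reaction energy in electronic energy between the minima at the two ends of the path at B3LYP-D3(BJ)/def2-SVP in the gas phase.

The step closes with a -37.1 kcal/mol reaction energy in electronic energy between the minima at the two ends of the path at ωB97M-V/def2-TZVP//B3LYP-D3(BJ)/def2-SVP in the gas phase.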